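Read from the left-hand side of `c1cc([C:8](COC/[CH:1]=[CH:4]/[CH:9]=[CH2:6])=[CH2:2])ccn1>>c1cc([C@:8]23COC[C@@H:1]2[CH:4]=[CH:9][CH2:6][CH2:2]3)ccn1`, C8 bears a pyridine ring, joined through the ring carbon opposite the nitrogen, and a methylene group that leads on to an ether oxygen, while its double bond runs to C2, a terminal methylene carbon. Beyond the oxygen a second methylene group leads to C1, one end of a diene running C1, C4, C9, C6; at its other end, C6 is a terminal methylene carbon. C1, C4 and C9 each carry one hydrogen, and the chain on C1 is the only substituent on the diene. The alkene and the diene therefore belong to one molecule, linked between C8 and C1 by a three-atom chain of methylene, oxygen and methylene. The pyridine ring stands directly on one alkene carbon, and the other alkene carbon, C2, carries hydrogens alone.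

Across the arrow, C6-C2 forms and C1-C8 forms, so two new carbon-carbon bonds join the ends of the diene to the two alkene carbons. This is the bond change of an intramolecular Diels-Alder reaction. The oxygen, both methylene groups of the chain and the pyridine ring keep their bonds as drawn. The product as drawn holds a six-membered carbocycle fused to a five-membered ring that contains the ether oxygen, and the two rings share the C1-C8 bond. C8 is now bonded to four carbons, one of them in the pyridine ring. The transition state between these two structures is of the trans shape. How high does that saddle point stand above the open-chain structure?

Energies are electronic, at B3LYP-D3(BJ)/def2-SVP; the barrier is counted from the minimum at the reactant end of the path; each number in a solvent rests on single points at the gas-phase geometries and is set against the gas phase; 0.5 kcal/mol or less counts as about the same. For this ring closure the calculation gives a barrier of 16.1 kcal/mol in the gas phase. With the conductor-like model, acetonitrile leaves the barrier unchanged to the tenth of a kcal/mol; toluene leaves it unchanged to the tenth of a kcal/mol: both count as about the same as in the gas phase. With SMD, acetonitrile lowers the barrier by 0.3 kcal/mol; toluene lowers it by 0.4 kcal/mol: both count as about the same as in the gas phase. Which of the two continuum models is used, the conductor-like one or SMD, moves the barrier by no more than 0.5 kcal/mol for either solvent. The charges are IAO charges. The labelled atoms are the four diene carbons C1, C4, C9 and C6 and the two alkene carbons C2 and C8; at them C6-C2 and C1-C8 form, C9-C4 rises to a double bond, and C6-C9, C4-C1 and C2-C8 each drop to a single bond. At the transition state the labelled atoms bear about as much charge, signs aside, as at the reactant end of the path. Take 100 steps computed alike whose labelled atoms bear about as much charge, signs aside, at the transition state: acetonitrile in the conductor-like model lowers the barrier in 46 of them, leaves it about the same in 36 and raises it in 18; this step is among the 36 with about the same barrier; in SMD acetonitrile leaves this step's barrier about the same.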